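What stands on the reacting atoms in `C[CH:8](C)[CH2:3][C:4](=O)CN>>C[C:8](C)=[CH2:3].NC[CH:4]=O`? C8 is a tertiary carbon: it carries two methyl groups, the hydrogen H8 and the methylene carbon C3. C3 bears two hydrogens of its own and links C8 to C4. C4 is the carbonyl carbon of a ketone, and its other neighbour is an aminomethyl group, with a primary amine at the end of the chain.

The bonds that change in this step: a carbon-hydrogen bond forms, a carbon-carbon bond breaks, a carbon-hydrogen bond breaks and a carbon-carbon single bond becomes a double bond; the members of its class, steps that start from one molecule, drawn from two public data sets and recomputed here, share this pattern. Membership goes by the changing bonds and by which of them share an atom, not by what else the molecule bears; the largest member has 10 non-hydrogen atoms.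

Which bonds change, and between which atoms? H8 passes from C8 to C4: C8-H8 breaks and C4-H8 forms. C3-C4 breaks too, at the same carbon C4 that takes up the hydrogen, and this parts the one open-chain molecule into two. C8-C3 rises to a double bond. C8, C3, C4 and H8 are the reacting atoms, and at the saddle point they form a ring of four atoms.

What comes out at the end? One product is the alkene `C[C:8](C)=[CH2:3]`, in which C8 now bears no hydrogen and C3 is the methylene end of the new double bond. The other is aminoacetaldehyde, `NC[CH:4]=O`, in which C4 now bears the former H8 and has become an aldehyde carbon.

The geometries come from B3LYP-D3(BJ)/def2-SVP; the barriers, electronic energies in the gas phase, count from the minimum at the reactant end of the path.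

Between B3LYP-D3(BJ)/def2-SVP and ωB97M-V/def2-TZVP this step's barrier moves by +2.3 kcal/mol: from 69.9 kcal/mol to 72.2 kcal/mol. The 309 steps of its class computed alike show +2.7 kcal/mol in the median for that change, eight of ten between +0.1 kcal/mol and +5.4 kcal/mol: this step lies inside that span.

The barrier at ωB97M-V/def2-TZVP of a next step computed alike is estimated by its barrier at B3LYP-D3(BJ)/def2-SVP with the class's median added, give or take 2.7 kcal/mol: the sum lay that near in eight of ten or more of the steps counted. If nothing is added, this step's barrier at B3LYP-D3(BJ)/def2-SVP is 2.3 kcal/mol off the one at ωB97M-V/def2-TZVP; the class's median added gives a sum of 72.6 kcal/mol, 0.4 kcal/mol away: within the allowance. This step is itself among the 309 steps counted.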